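Start where the forecaster started. It could see the two structures, the bonds that change, the level, the medium and what was asked. It could see no number of the calculation: no energy, no length, no bond order. So let us stand in the same place for a moment and read what is on the page.

Here is the step as drawn: `C/[N+:4]([CH2-:2])=[CH:6]/c1ccc([N+](=O)[O-])cc1.FC(F)(F)[C:5]#[CH:9]>>C[N:4]1[CH2:2][CH:9]=[C:5](C(F)(F)F)[C@@H:6]1c1ccc([N+](=O)[O-])cc1`.

The step drawn here, read from left to right, is a 1,3-dipolar cycloaddition of an azomethine ylide to an alkyne.

Partner A is `[CH2-:2]/[N+:4](C)=[CH:6]\c1ccc([N+](=O)[O-])cc1`, which bears C2, N4 and C6, and partner B is `[CH:9]#[C:5]C(F)(F)F`, which bears C5 and C9.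

Read the labels with me. C2 is the methylene end of partner A, N4 carries the methyl group, and C6 carries a hydrogen and the nitroaryl ring. In partner B, C5 carries the trifluoromethyl group, and C9 is the terminal alkyne carbon with its hydrogen. Which bonds must form? C6-C5 forms, and C2-C9 forms. Look at the right-hand side of the drawing and you find a five-membered ring. Trace it and you pass through C2, N4, C6, C5 and C9, with the double bond drawn between C5 and C9.

What can you say from there, with no computer at hand? The forecaster reasoned that the ylide was strongly nucleophilic and that the alkyne was electron poor. It concluded that the frontier orbitals should match well and that the barrier above the complex should stay small.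

Next came the two distances. The forecaster reasoned that C2 was the more nucleophilic end because its charge was not delocalized into the nitroaryl ring. It argued that C9 was made electrophilic by the pull of the neighbouring trifluoromethyl group. The forecaster judged C6 and C5 to be the less reactive ends electronically. It expected C2-C9 to be well advanced and the shorter of the two, while it expected C6-C5 to stay behind as the longer. The forecaster reasoned that both distances would still be far from their product values in a strongly exothermic step, and it concluded that the transition state would be early.

Keep all of that in mind, and now open the calculation, one item at a time. What kind of path is it? The path runs in one stage.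

How close have the reacting carbons come at the saddle point? The optimised structure has C6-C5 at 2.54 Å at the transition state, and the forecast of 2.62 Å for C6-C5 came out 0.08 Å too long, which counts as a hit. The other forming bond appears there with C2-C9 at 2.44 Å. The forecast of 2.20 Å for C2-C9 came out 0.24 Å too short. For comparison, take C6-C5 at 1.52 Å at the product end of the path and C2-C9 at 1.50 Å.

How far have these bonds come in electronic terms? For that question you need a scale: charges are IAO charges and bond orders are Wiberg bond orders in the IAO basis, at B3LYP-D3(BJ)/def2-SVP. The saddle point shows a bond order of 0.17 for C6-C5 at the transition state and a bond order of 0.23 for C2-C9. Turn to the bonds of the two partners themselves, and you read a bond order of 2.62 for C5-C9 and a bond order of 1.36 for C2-N4. C6-C5 has covered 16% of the way to its product bond order, and C2-C9 has covered 21% of the way to its product bond order. The two forming bonds have made 18% of their change in bond order on average. As to the look of the transition state, the blind forecast that the transition state would be early holds: the transition state is early.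

Which frontier pairing has the narrower gap? The gap from the HOMO of partner A to the LUMO of partner B at B3LYP-D3(BJ)/def2-SVP, 4.8 eV, is smaller than the gap from the HOMO of partner B to the LUMO of partner A at B3LYP-D3(BJ)/def2-SVP, 6.6 eV.

Now to the energies, and you need their convention before any of them: here the level is ωB97M-V/def2-TZVP//B3LYP-D3(BJ)/def2-SVP in the gas phase, energies are told in enthalpy and a barrier is measured from the complex of the two partners, save where something else is named. What does it cost to bend each partner into its saddle-point shape? The electronic distortion energy of partner A at B3LYP-D3(BJ)/def2-SVP in the gas phase, 6.1 kcal/mol, and that of partner B, 6.9 kcal/mol, are about the same. Set beside those costs stands an electronic interaction energy of -17.3 kcal/mol between the two distorted partners at the transition state at B3LYP-D3(BJ)/def2-SVP in the gas phase.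

And the step as a whole? The computed path comes out with a reaction energy of -83.2 kcal/mol between the minima at the two ends of the path, in enthalpy at ωB97M-V/def2-TZVP//B3LYP-D3(BJ)/def2-SVP in the gas phase.

How high is the climb to the saddle point? The calculation arrives at a 3.2 kcal/mol barrier above the complex of the two partners, in enthalpy at ωB97M-V/def2-TZVP//B3LYP-D3(BJ)/def2-SVP in the gas phase. The blind forecast of 8.0 kcal/mol for the barrier in enthalpy above the complex of the two partners at ωB97M-V/def2-TZVP//B3LYP-D3(BJ)/def2-SVP in the gas phase came out 4.8 kcal/mol too high.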